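`COC(OC)[C@H:8](C)[C:5](=O)[N:3]=[N+:1]=[N-:4]>>COC(OC)[C@H:8](C)[N:3]=[C:5]=O.[N:1]#[N:4]`

`COC[C@H:8](C)[C:5](=O)[N:3]=[N+:1]=[N-:4]>>COC[C@H:8](C)[N:3]=[C:5]=O.[N:1]#[N:4]`

Read from left to right, both reactions drawn here are of one class: each is a Curtius rearrangement.

The single change between the two structures lies in one group on C8: the dimethoxymethyl member has there a carbon bearing two methoxy groups and one hydrogen, the methoxymethyl member a methylene carbon bearing one methoxy group. Each reactant is an acyl azide. C5 is a carbonyl carbon, bonded to its oxygen, to C8 and to N3, and the azide chain runs N3, N1, N4, with a formal positive charge on N1 and a formal negative charge on N4. C8 also carries a methyl group and a hydrogen, and it is a stereocentre as drawn. In both reactions C8-N3 forms, C8-C5 breaks and N3-N1 breaks. C5-N3 rises to a double bond, and N1-N4 becomes a triple bond. The varied group sits directly on C8, an atom that gains one bond and loses another, and it stays there as C8 passes from C5 to N3. The products are dinitrogen, made up of N1 and N4, and an isocyanate in which N3 is bonded to C8 and doubly to C5, and C5 doubly to its oxygen.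

Two barriers that lie 1.0 kcal/mol or less apart count as too close to call; a barrier means, for both members, the height above the reactant at its lowest located minimum; every barrier below is an electronic energy in the gas phase; each structure is the one optimised at B3LYP-D3(BJ)/def2-SVP, whatever the level of its energy.

At B3LYP-D3(BJ)/def2-SVP, the dimethoxymethyl member has a barrier of 34.7 kcal/mol and the methoxymethyl member one of 35.7 kcal/mol; at 1.0 kcal/mol apart the two are too close to call.

The dimethoxymethyl member's barrier stands at 26.8 kcal/mol and the methoxymethyl member's at 27.9 kcal/mol at ωB97M-V/def2-TZVP, a gap of 1.1 kcal/mol with the dimethoxymethyl member as the lower.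

From B3LYP-D3(BJ)/def2-SVP to ωB97M-V/def2-TZVP the dimethoxymethyl member's barrier moves by -7.9 kcal/mol and the methoxymethyl member's by -7.8 kcal/mol; the gap, the methoxymethyl member's barrier less the dimethoxymethyl member's, goes from +1.0 kcal/mol to +1.1 kcal/mol: a move of 0.1 kcal/mol.

Among 238 counted pairs that 183 reactions of the class form, by size, the median move is 8.3 kcal/mol for a barrier and 0.2 kcal/mol for a gap, and eight gaps of ten move by 0.9 kcal/mol or less; the order that is called at B3LYP-D3(BJ)/def2-SVP, in 100 pairs, stands at ωB97M-V/def2-TZVP in 73, is turned round in none and is too close to call in 27; this pair is one of those counted.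

If a further pair of this class is in question, carry the gap over from B3LYP-D3(BJ)/def2-SVP to ωB97M-V/def2-TZVP unchanged and allow 0.9 kcal/mol, which covers eight cases of ten; against a gap's 0.2 kcal/mol, a barrier's own median move is 8.3 kcal/mol: twice as much or more; the 0.9 kcal/mol comes from the spread of the gaps' moves and says nothing of the error of either level.

This pair's gap moves by 0.1 kcal/mol, within the allowance of 0.9 kcal/mol; too close to call at B3LYP-D3(BJ)/def2-SVP, the pair's order is called at ωB97M-V/def2-TZVP: the dimethoxymethyl member has the lower barrier.

How often such an estimate holds was counted on some computed cases of the class; for further cases it may hold less often.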